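Notes to self on this step, drawn with its atom labels: `C/[N:3]=[CH:7]/[C:1](Br)=[N+:5]=[N-:9]>>C[n:3]1[cH:7][c:1](Br)[n:5][n:9]1`.

At first sight the forecaster thought that the lone pair on the imine nitrogen N3 would bond to the terminal diazo nitrogen N9.

The step drawn here, read from left to right, is a ring closure of an alpha-diazoimine to a 1,2,3-triazole.

Reading the drawing: N3 carries a methyl group and is double bonded to C7. C7 is joined to C1, C1 carries the bromine, and the diazo group runs on from C1 through N5 to N9. The reactant has no ring. The product is a five-membered ring with a methyl group on one nitrogen and a bromine on one carbon. That ring holds three nitrogens and two carbons. N3-N9 is the one new bond in the drawing.

The forecaster pictured the five chain atoms closing into a planar ring. It reasoned that the pi system of the imine and the diazo group should reorganize with the N3 lone pair into the sextet of the product. It concluded that the aromatic product should make the step strongly downhill. The forecaster judged the starting geometry to be favourable. It argued that the methyl group trans to C1 should leave the lone pair of N3 on the same side as the diazo arm. It expected that rotation about the C7-C1 bond would be enough to bring N9 within reach.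

The forecaster pictured the diazo end as a soft terminus and the imine nitrogen as a modest nucleophile. It inferred that the contact at the transition state should be a weak orbital overlap and not a hard polar attack. It judged that the bromine should withdraw electron density inductively and should also stabilize negative character on the nitrogen chain. The forecaster assumed that the net effect of the bromine on the barrier would be small. It reasoned that a strongly downhill step should reach an early transition state. It thought that little pyramidalization should have developed at the carbons by that point. It reasoned that freezing the chain should add an entropic cost to the free-energy barrier. It guessed one figure for that barrier and one for the N3-N9 length at the transition state.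

Now to the calculation. The path runs in one stage. Before any energy, the ground rules: unless something else is named, an energy here is a free energy (low modes after Grimme, 1 M) at M06-2X/def2-TZVP on geometries from B3LYP-D3(BJ)/def2-SVP in the gas phase, and a barrier is counted from the minimum at the reactant end of the path.

How do the two ends of the step compare? They stand apart by a reaction energy of -25.3 kcal/mol in free energy (low modes after Grimme, 1 M) between the minima at the two ends of the path at M06-2X/def2-TZVP//B3LYP-D3(BJ)/def2-SVP in the gas phase.

Next question: how high is the climb to the top of the path? On the geometries optimised at B3LYP-D3(BJ)/def2-SVP, the saddle point's and those of the minima on both sides, the barrier in free energy (low modes after Grimme, 1 M) above the minimum at the reactant end of the path in the gas phase comes to 8.3 kcal/mol at B3LYP-D3(BJ)/def2-SVP, 9.4 kcal/mol at B3LYP-D3(BJ)/def2-TZVP, 9.1 kcal/mol at PBE0-D3(BJ)/def2-TZVP, 9.1 kcal/mol at ωB97X-D/def2-SVP and 12.0 kcal/mol at M06-2X/def2-TZVP. The blind forecast of 13.0 kcal/mol for the barrier in free energy (low modes after Grimme, 1 M) above the minimum at the reactant end of the path at M06-2X/def2-TZVP//B3LYP-D3(BJ)/def2-SVP in the gas phase was 1.0 kcal/mol too high, which counts as a hit.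

For one solvent, going from the gas phase to a conductor-like polarizable continuum model of acetonitrile at B3LYP-D3(BJ)/def2-SVP, in electronic energy, moves the barrier, counted from the reactant at its lowest located minimum, by 0.1 kcal/mol, which counts as about the same. With the second model for that same solvent, going from the gas phase to the SMD (solvation model based on density) continuum model of acetonitrile at B3LYP-D3(BJ)/def2-SVP, in electronic energy, moves the barrier, counted from the reactant at its lowest located minimum, by 0.9 kcal/mol, which counts as about the same. For the other solvent, going from the gas phase to a conductor-like polarizable continuum model of toluene at B3LYP-D3(BJ)/def2-SVP, in electronic energy, moves the barrier, counted from the reactant at its lowest located minimum, by 0.0 kcal/mol, which counts as about the same. And with its second model, going from the gas phase to the SMD (solvation model based on density) continuum model of toluene at B3LYP-D3(BJ)/def2-SVP, in electronic energy, moves the barrier, counted from the reactant at its lowest located minimum, by 0.8 kcal/mol, which counts as about the same.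

Energies done, on to geometry. The ring closes with N3-N9 measuring 1.34 Å at the product end of the path. Stepping back along the path, the optimised structure has N3-N9 measuring 2.33 Å at the transition state. The forecast of 2.10 Å for N3-N9 was 0.23 Å too short.

Next come charges and bond orders, and the charges are IAO charges and the bond orders are of Wiberg's kind, in the IAO basis, at B3LYP-D3(BJ)/def2-SVP. Start with the two nitrogens of the new bond, which carry N3 with a charge of -0.29 e at the reactant end of the path and N9 with a charge of -0.07 e. Then come N3 with a charge of -0.26 e at the transition state and N9 with a charge of -0.04 e.

The new bond appears as N3-N9 with a bond order of 0.29. Three of the remaining bonds of the chain have C7-C1 with a bond order of 1.15, N3-C7 with a bond order of 1.76 and N5-N9 with a bond order of 2.20. For the new bond in particular, N3-N9 has covered 19% of the way to its product bond order. The blind forecast that the transition state would be early holds: this is an early transition state.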